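Let us start with what we can read off the board. One partner is `C[N-:4][N+:2]#[C:8]C(F)(F)F`: a methyl group sits on N4, N4 is joined to N2, and N2 is joined to C8 by a triple bond. C8 carries a trifluoromethyl group. The other partner is `O=C(C(F)(F)F)[C:5]1=[CH:1]CCC1`, a five-membered ring of carbons with its double bond between C5 and C1. C5 carries the trifluoroacetyl group, C1 carries one hydrogen, and the remaining three ring carbons are methylene groups. N4 and C8 are the two ends of the chain, and either end can go to either carbon of the double bond, so we have a fork.

One way runs like this: `C[N-:4][N+:2]#[C:8]C(F)(F)F.O=C(C(F)(F)F)[C:5]1=[CH:1]CCC1>>C[N:4]1[N:2]=[C:8](C(F)(F)F)[C@@H:1]2CCC[C@:5]12C(=O)C(F)(F)F`. Here C8-C1 forms and N4-C5 forms. C5 ends up bonded to N4, and we call this the trifluoroacetyl-bearing carbon at nitrogen path. The other way runs like this: `C[N-:4][N+:2]#[C:8]C(F)(F)F.O=C(C(F)(F)F)[C:5]1=[CH:1]CCC1>>C[N:4]1[N:2]=[C:8](C(F)(F)F)[C@@:5]2(C(=O)C(F)(F)F)CCC[C@@H:1]12`. Now C8-C5 forms and N4-C1 forms. C5 ends up bonded to C8, and this is the trifluoroacetyl-bearing carbon at carbon path. In each of them two bonds form, the bond between C1 and C5 drops to a single bond, and the bond between N2 and C8 drops to a double bond.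

What should we look for at this fork? The forecaster reasoned that the trifluoroacetyl group would leave the double bond strongly electron-poor. The forecaster reasoned that C1 would be the most electrophilic position of that double bond. It reasoned that C8 would stay the most nucleophilic site of the other partner and that N4 would be the less nucleophilic end. The forecaster argued that this matched pairing would put C8 onto C1 and N4 onto C5. The forecaster judged that a new bond from C5 to the slim N4 would be far easier to form than one to C8 with its trifluoromethyl group. The forecaster expected that the trifluoroacetyl-bearing carbon at nitrogen path would have the lower barrier. The forecaster expected that the difference between the two barriers would be clear.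

The setting, unless another is named: electronic energy, ωB97M-V/def2-TZVP//B3LYP-D3(BJ)/def2-SVP, the gas phase, with a barrier measured from the separated molecules. On the barriers themselves, the blind forecast that the trifluoroacetyl-bearing carbon at nitrogen path would have the lower barrier holds: the barrier in electronic energy above the separated molecules at ωB97M-V/def2-TZVP//B3LYP-D3(BJ)/def2-SVP in the gas phase on the trifluoroacetyl-bearing carbon at nitrogen path, -0.3 kcal/mol, is lower than that on the trifluoroacetyl-bearing carbon at carbon path, 2.1 kcal/mol. The blind forecast of 4.0 kcal/mol for the gap by which the trifluoroacetyl-bearing carbon at nitrogen path would lie below the other, both barriers taken in electronic energy above the separated molecules at ωB97M-V/def2-TZVP//B3LYP-D3(BJ)/def2-SVP in the gas phase, came out 1.6 kcal/mol too large, which counts as a hit.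

Now we walk each path up to its saddle point and look at the atoms. In both, the reacting atoms form a ring of five atoms. Both are s-trans: the carbonyl group on C5 has its oxygen on the side of its bond to C5 away from the double bond. The bond orders are of Wiberg's kind, in the IAO basis, at B3LYP-D3(BJ)/def2-SVP. We take the nitrogen path and its optimised structure, which shows lengths of 2.29 Å for C8-C1 and 2.64 Å for N4-C5 at the transition state of the trifluoroacetyl-bearing carbon at nitrogen path. C8-C1 has covered 24% of the way to its product bond order, and N4-C5 has covered 11% of the way to its product bond order.

We turn to the carbon path, where the optimised structure has lengths of 2.43 Å for C8-C5 and 2.30 Å for N4-C1 at the transition state of the trifluoroacetyl-bearing carbon at carbon path. C8-C5 has covered 18% of the way to its product bond order, and N4-C1 has covered 24% of the way to its product bond order. Where do these two saddle points stand on the way from the starting molecules to the products? The transition state is early in both paths.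

Now we set the two saddle points side by side. The barrier in electronic energy above the separated molecules at ωB97M-V/def2-TZVP//B3LYP-D3(BJ)/def2-SVP in the gas phase of the trifluoroacetyl-bearing carbon at carbon path lies 2.4 kcal/mol above that of the trifluoroacetyl-bearing carbon at nitrogen path. The trifluoroacetyl-bearing carbon at nitrogen path is favoured over the trifluoroacetyl-bearing carbon at carbon path, of the paths computed.

What about the far end of each path, the products `CN1N=C(C(F)(F)F)[C@@H]2CCC[C@@]21C(=O)C(F)(F)F` and `CN1N=C(C(F)(F)F)[C@@]2(C(=O)C(F)(F)F)CCC[C@@H]12`? The reaction energy in electronic energy between the separate, relaxed molecules of the two sides at ωB97M-V/def2-TZVP//B3LYP-D3(BJ)/def2-SVP in the gas phase on the trifluoroacetyl-bearing carbon at nitrogen path, -69.8 kcal/mol, and that on the trifluoroacetyl-bearing carbon at carbon path, -70.3 kcal/mol, are about the same.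

Last, we write the same pair of barriers on the board once more, at the level used for the geometries. The barrier in electronic energy above the separated molecules at B3LYP-D3(BJ)/def2-SVP in the gas phase on the trifluoroacetyl-bearing carbon at nitrogen path, -6.9 kcal/mol, is lower than that on the trifluoroacetyl-bearing carbon at carbon path, -4.3 kcal/mol.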